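I start with the bonds in `c1coc([C:2](=[O:9])[CH2:1][B:5]2OCCCO2)c1>>c1coc([C:2]([O:9][B:5]2OCCCO2)=[CH2:1])c1`. B5-O9 forms and B5-C1 breaks. C1-C2 rises to a double bond, and C2-O9 drops to a single bond. I read the chain off the left side: B5 is bonded to C1, C1 to C2, and C2 to O9. So boron leaves one end of a three-atom chain and lands on the other end. Two rings stand beside this chain and stay as drawn: a six-membered ring holding boron and two oxygens, and a five-membered ring holding one oxygen.

The step drawn here, read from left to right, is a 1,3-shift of boron from carbon to oxygen in an alpha-boryl ketone.

Three things are open. How high is the saddle point? From which minimum do I count it? How much does the number move when the same structures go to another method?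

I take the height now. I fix my terms: unless something else is named, an energy here is an electronic energy at ωB97M-V/def2-TZVP on geometries from B3LYP-D3(BJ)/def2-SVP in the gas phase and a barrier is counted from the reactant at its lowest located minimum. The calculation finds a barrier that comes to 27.3 kcal/mol above the reactant at its lowest located minimum, in electronic energy at ωB97M-V/def2-TZVP//B3LYP-D3(BJ)/def2-SVP in the gas phase.

Now the zero. One molecule reacts, so there is no pair of partners to separate. The path itself starts from a minimum at its reactant end, and I treat that as a starting point of its own. The saddle point carries a barrier that comes to 26.2 kcal/mol above the minimum at the reactant end of the path, in electronic energy at ωB97M-V/def2-TZVP//B3LYP-D3(BJ)/def2-SVP in the gas phase.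

Now the method. I keep the geometries and change only the energy evaluation. Side by side, one set of structures, the saddle point and the minima on both sides as optimised at B3LYP-D3(BJ)/def2-SVP, gives a barrier in electronic energy above the reactant at its lowest located minimum in the gas phase of 27.8 kcal/mol at B3LYP-D3(BJ)/def2-SVP, 26.2 kcal/mol at PBE0-D3(BJ)/def2-TZVP, 29.1 kcal/mol at ωB97X-D/def2-TZVP and 27.3 kcal/mol at ωB97M-V/def2-TZVP.

How far does each move from the geometry's own method? I take two of them in turn. From B3LYP-D3(BJ)/def2-SVP to PBE0-D3(BJ)/def2-TZVP//B3LYP-D3(BJ)/def2-SVP the barrier, counted from the reactant at its lowest located minimum, falls by 1.6 kcal/mol; both barriers are in electronic energy in the gas phase. From B3LYP-D3(BJ)/def2-SVP to ωB97X-D/def2-TZVP//B3LYP-D3(BJ)/def2-SVP the barrier, counted from the reactant at its lowest located minimum, rises by 1.3 kcal/mol; both barriers are in electronic energy in the gas phase.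

Now where the step leads. The calculation has a reaction energy that comes to -10.6 kcal/mol between the minima at the two ends of the path, in electronic energy at B3LYP-D3(BJ)/def2-SVP in the gas phase. The step ends with a reaction energy that comes to -9.5 kcal/mol between the minima at the two ends of the path, in electronic energy at ωB97M-V/def2-TZVP//B3LYP-D3(BJ)/def2-SVP in the gas phase.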